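Notes on one ring closure with four partners. Put two members side by side to begin with, methoxycarbonyl and methylseleno: `COC(=O)[N-:1]/[N+:3](C)=[N:9]/C.COC(=O)[CH:5]=[CH2:4]>>COC(=O)[N:1]1[N:3](C)[N:9](C)[C@H:5](C(=O)OC)[CH2:4]1` and `COC(=O)[N-:1]/[N+:3](C)=[N:9]/C.C[Se][CH:5]=[CH2:4]>>COC(=O)[N:1]1[N:3](C)[N:9](C)[C@@H:5]([Se]C)[CH2:4]1`. Read the left side of each. The same molecule comes in both times, `C/[N:9]=[N+:3](\C)[N-:1]C(=O)OC`, a chain of three nitrogens. N1 bears the formal negative charge and a carbonyl group, N3 bears the formal positive charge and a methyl group, and N9 bears a second methyl group and is drawn with a double bond to N3. The partners are `[CH2:4]=[CH:5]C(=O)OC` and `[CH2:4]=[CH:5][Se]C`. Each has a carbon-carbon double bond between C4, a methylene end, and C5, which carries the group that changes.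

Now the right side. Two bonds form, N9-C5 and N1-C4. The product is a ring of five atoms: N1, N3, N9, C5 and C4. The formal charges on N1 and N3 are gone from the drawing. C5-C4 drops to a single bond, and N9-N3 drops to a single bond. The same reacting atoms make up a ring of five at the transition state in all four members.

The other two members use the same chain and the same C4, and differ in what stands on C5: cyanomethyl, with `[CH2:4]=[CH:5]CC#N`, and acetoxy, with `[CH2:4]=[CH:5]OC(C)=O`. The varied group always stands on the carbon that bonds to N9. C4, the carbon that bonds to N1, keeps its two hydrogens in every member.

Sort the four by the atom that touches C5. In methoxycarbonyl it is a carbonyl carbon. In cyanomethyl it is a methylene carbon, with the cyano group one atom beyond it. Those two put carbon on C5. In acetoxy the atom on C5 is an oxygen, and in methylseleno it is a selenium, with a methyl group on its other side. A second way to sort them: a carbonyl group appears in two members, directly on C5 in methoxycarbonyl and one oxygen away from C5 in acetoxy.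

What is open? How high is the climb for each member? Does the kind of atom on C5 sort the barriers? How do the two new bonds compare at the saddle point, and does the group on C5 change that? Which other quantity moves from member to member along with the barrier?

Energies first, with the convention for all that comes: unless something else is named, an energy here is an electronic energy at ωB97M-V/def2-TZVP on geometries from B3LYP-D3(BJ)/def2-SVP in the gas phase, and a barrier is counted from the separated molecules. Each member's transition state is the exo one; the endo paths are not compared here. In the calculation, in rising order of the barrier in electronic energy above the separated molecules at ωB97M-V/def2-TZVP//B3LYP-D3(BJ)/def2-SVP in the gas phase: the methoxycarbonyl member, 5.0 kcal/mol; the cyanomethyl member, 7.2 kcal/mol; the acetoxy member, 9.0 kcal/mol; the methylseleno member, 11.5 kcal/mol. The four members cover a range of 6.5 kcal/mol between the lowest and the highest value of the barrier in electronic energy above the separated molecules at ωB97M-V/def2-TZVP//B3LYP-D3(BJ)/def2-SVP in the gas phase in the series.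

A second set of numbers comes from the method used for the geometries. For the pair I started with, the calculation there has a -1.6 kcal/mol barrier in electronic energy above the separated molecules at B3LYP-D3(BJ)/def2-SVP in the gas phase for the methoxycarbonyl member. Its counterpart is a 4.7 kcal/mol barrier in electronic energy above the separated molecules at B3LYP-D3(BJ)/def2-SVP in the gas phase for the methylseleno member. Across all four, that set covers a range of 6.3 kcal/mol between the lowest and the highest value of the barrier in electronic energy above the separated molecules at B3LYP-D3(BJ)/def2-SVP in the gas phase in the series.

Next, the saddle points themselves, one bond at a time. A note for anything on bond progress: by bond order is meant the Wiberg bond order in the IAO basis, at B3LYP-D3(BJ)/def2-SVP. Start with the bond at the carbon that is the same in every member. The optimised structures have, in rising order of the length of N1-C4 at the transition state: the methoxycarbonyl member, 2.02 Å; the acetoxy member, 2.10 Å, and the cyanomethyl member, 2.10 Å, and the methylseleno member, 2.11 Å, about the same.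

How do the two new bonds compare inside one member? N9-C5 at the transition state of the methoxycarbonyl member, 2.19 Å, is longer than N1-C4, 2.02 Å, and N9-C5 at the transition state of the methylseleno member, 2.18 Å, is longer than N1-C4, 2.11 Å. Likewise, N9-C5 at the transition state of the acetoxy member, 2.15 Å, is longer than N1-C4, 2.10 Å, and N9-C5 at the transition state of the cyanomethyl member, 2.17 Å, is longer than N1-C4, 2.10 Å.

Lengths are one thing and bond change is another, so next I ask how evenly the two bonds change. In rising order of the synchronicity at the transition state: the methoxycarbonyl member, 0.87; the acetoxy member, 0.95, and the methylseleno member, 0.95, and the cyanomethyl member, 0.98, about the same. Bond by bond, N1-C4 and N9-C5 are about equally far along at the transition state of the acetoxy member, N1-C4 and N9-C5 are about equally far along at the transition state of the cyanomethyl member, and at the transition state of the methylseleno member, N1-C4 and N9-C5 are about equally far along.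

How far have the bonds come on average? The two forming bonds have made 40% of their change in bond order on average at the transition state of the methoxycarbonyl member, and the two forming bonds have made 38% of their change in bond order on average at the transition state of the cyanomethyl member. For the remaining pair, the two forming bonds have made 37% of their change in bond order on average at the transition state of the acetoxy member, and the two forming bonds have made 37% of their change in bond order on average at the transition state of the methylseleno member.

Where does each saddle point sit on the path? In the calculation, the transition state of the methoxycarbonyl member is central. The other three are placed one by one: the transition state of the acetoxy member is early, the transition state of the cyanomethyl member is early, and the transition state of the methylseleno member is early.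

Now the reaction energies. Every member closes the same kind of ring from the same chain, and the two sides differ from member to member by the group on C5. In the calculation, in rising order of the reaction energy in electronic energy between the separate, relaxed molecules of the two sides at ωB97M-V/def2-TZVP//B3LYP-D3(BJ)/def2-SVP in the gas phase: the acetoxy member, -48.5 kcal/mol; the methylseleno member, -47.1 kcal/mol; the cyanomethyl member, -44.4 kcal/mol; the methoxycarbonyl member, -42.6 kcal/mol.

Does the reaction energy go along with the barrier here?

Among the four members, in five of the six pairs that differ in both, the lower barrier in electronic energy above the separated molecules at ωB97M-V/def2-TZVP//B3LYP-D3(BJ)/def2-SVP in the gas phase goes with the higher reaction energy between the separate, relaxed molecules of the two sides, in the other one with the lower.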